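On the left of `C[N+:4](=[CH2:6])[C-:3](C1CC1)[CH:5]=[C:8](C)[CH3:9]>>C[N:4]([CH3:6])/[C:3](C1CC1)=[CH:5]\[C:8](C)=[CH2:9]`, N4 carries a methyl group, a double bond to the methylene carbon C6 and a single bond to C3; the formal positive charge stands on N4 and the formal negative charge on C3. Besides N4, C3 carries a cyclopropyl group and the vinyl carbon C5, which bears one hydrogen. The far vinyl carbon C8 carries two methyl groups, and one of them is C9, the carbon that holds H9. The step drawn here, read from left to right, is a [1,6] shift of hydrogen from a methyl group, cis to the dipole on the far carbon of the vinyl group, to the methylene end of a vinyl azomethine ylide, giving an N-methyl-1-aminodiene. The bond H9-C9 breaks and the bond H9-C6 forms. N4-C6 drops to a single bond, and C5-C3 rises to a double bond, while C8-C5 drops to a single bond and C9-C8 rises to a double bond. In the neutral product, both formal charges are gone, C6 is a second methyl group on N4, and C9 is a methylene end on C8. The new diene runs through C3, C5, C8 and C9, with N4 on its end carbon C3. The geometries come from B3LYP-D3(BJ)/def2-SVP; the barriers, electronic energies in the gas phase, count from the reactant at its lowest located minimum. The barrier of this step: 5.5 kcal/mol at B3LYP-D3(BJ)/def2-SVP; 7.8 kcal/mol at B3LYP-D3(BJ)/def2-TZVP; the move, +2.3 kcal/mol. The median move among 127 steps of its class computed alike is +2.2 kcal/mol; eight of ten are found in the span from +1.8 kcal/mol to +2.5 kcal/mol: this step lies inside that span. For a next step of this class computed alike, add the class's median to its barrier at B3LYP-D3(BJ)/def2-SVP and allow 0.4 kcal/mol either way for the barrier at B3LYP-D3(BJ)/def2-TZVP: for eight of ten or more of the counted steps the allowance was enough. This step's own barriers, 5.5 kcal/mol at B3LYP-D3(BJ)/def2-SVP and 7.8 kcal/mol at B3LYP-D3(BJ)/def2-TZVP, differ by 2.3 kcal/mol; the median puts the sum at 7.7 kcal/mol, a distance of 0.1 kcal/mol: within the allowance. This step belongs to the 127 steps counted.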